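`C[SiH:8](C)[C@H:4]1[CH:7]=[CH:5][CH:3]=[C:2]1c1ccccc1`

A dimethylsilyl group sits on C4 of a five-membered carbon ring, and a phenyl group sits on C2, the ring carbon directly bonded to C4: `C[SiH:8](C)[C@H:4]1[CH:7]=[CH:5][CH:3]=[C:2]1c1ccccc1>>C[SiH:8](C)[C@@:2]1(c2ccccc2)[CH:4]=[CH:7][CH:5]=[CH:3]1`. As drawn, from left to right, this step is a [1,5]-sigmatropic shift of a silyl group around a cyclopentadiene ring. In the reactant, C4 is the one saturated carbon of the ring. It carries a hydrogen and the silicon, Si8, and its two ring neighbours are C2 and C7, which gives C4 four different substituents. Si8 bears two methyl groups and a hydrogen, and all three stay on it from one side of the reaction to the other. The other four ring carbons make up the diene: C2 is double-bonded to C3, C3 is single-bonded to C5, and C5 is double-bonded to C7. C2 bears the phenyl group and no hydrogen, while C3, C5 and C7 bear one hydrogen each. Between the two sides, one bond forms and one breaks. Si8-C2 forms. Si8-C4 breaks. The ring's double bonds change places as well: C4-C7 rises to a double bond and C3-C5 rises to a double bond, while C2-C3 drops to a single bond and C5-C7 drops to a single bond. In the product, the saturated ring carbon is C2, which now bears both the phenyl group and the silyl group. C4 has kept its hydrogen and is now part of the new diene, which runs from C4 through C7 and C5 to C3. Geometries from B3LYP-D3(BJ)/def2-SVP; on them electronic energies in the gas phase, barriers from the reactant at its lowest located minimum. Between B3LYP/def2-SVP and B3LYP-D3(BJ)/def2-SVP this step's barrier moves by -1.1 kcal/mol: from 18.5 kcal/mol to 17.4 kcal/mol. Eight of ten of the 212 steps of its class computed alike show a move between -1.1 kcal/mol and +0.4 kcal/mol, with a median of -0.4 kcal/mol: this step lies at the lower edge of that span. Between B3LYP/def2-SVP and B3LYP-D3(BJ)/def2-SVP the class's median move is small, -0.4 kcal/mol: on a next step of this class computed alike it is the allowance that counts: 0.8 kcal/mol around the barrier at B3LYP/def2-SVP with the median added, as in eight of ten or more of these steps. Held against this step: the sum, 18.1 kcal/mol, lies 0.7 kcal/mol from the barrier at B3LYP-D3(BJ)/def2-SVP, 17.4 kcal/mol: inside the allowance.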